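`[CH:3]#[N+:1][CH2-:7].CN(C)[CH:6]=[CH2:5]`

Where along its path does the saddle point of this step lie, and how does that place stand among the other steps of its class?

On the alkene a dimethylamino group sits on C6, which also bears one hydrogen, while its neighbour C5 is an unsubstituted methylene end with two hydrogens. On the nitrile ylide the reacting atoms C3 and C7 flank N1: C3 bears one hydrogen, C7 is a methylene end with two hydrogens and the formal negative charge, and N1, with the formal positive charge, bears nothing beyond these two carbons. Drawn with its labels, the step is `[CH:3]#[N+:1][CH2-:7].CN(C)[CH:6]=[CH2:5]>>CN(C)[C@@H:6]1[CH2:7][N:1]=[CH:3][CH2:5]1`. The step drawn here, read from left to right, is a 1,3-dipolar cycloaddition of a nitrile ylide to an alkene.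

The nitrile ylide `[CH:3]#[N+:1][CH2-:7]` brings a chain of three heavy atoms, C3, N1 and C7, and the alkene `[CH2:5]=[CH:6]N(C)C` brings C5 and C6, joined by a double bond. Two bonds form. C3-C5 joins the end of the ylide that bears one hydrogen to the methylene end of the alkene. C7-C6 joins the methylene end of the ylide to the alkene carbon that bears the dimethylamino group. The C5-C6 double bond drops to a single bond. No bond breaks and no hydrogen moves, so the two molecules become one.

The product `CN(C)[C@H:6]1[CH2:5][CH:3]=[N:1][CH2:7]1` has a five-membered ring with one nitrogen in it and bears no formal charges. Going round this ring from N1, the atoms run C7, C6, C5, C3 and back to N1. C7 and C5 are now methylene groups of the ring, with C7 between N1 and C6, and C5 between C6 and C3. C3 keeps its one hydrogen and is doubly bound to N1. C6 keeps its hydrogen and its dimethylamino group, which stands outside the ring, and as drawn this carbon is a stereocentre.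

How far a bond has come means the share that it has made of its change in Wiberg bond order between the path's two ends; energies are electronic, at B3LYP-D3(BJ)/def2-SVP, in the gas phase, counted from the complex of the two partners. The barrier comes to 11.0 kcal/mol, the reaction energy to -57.9 kcal/mol. The saddle point in numbers: C3-C5 2.01 Å (bond order 0.45) and C7-C6 3.15 Å (bond order 0.09). 27%: so far, on the mean, the two forming bonds have come at the saddle point; over 166 steps of the class, computed alike, the median is 23%, and the middle eight tenths run from 17% to 27%: this step lies at the upper edge of that span, within a point of its end. These steps split at their median reaction energy, -61.9 kcal/mol: the more downhill half has its saddle points at a median of 22%, the other half at 24%: in this class the bonds have come less far at the saddle points of the more downhill steps; this step is of the less downhill half. Over 87 classes computed alike the classes' saddle points lie at a median of 27% in the most downhill third of the classes, by their median reaction energies (-107.9 kcal/mol to -31.5 kcal/mol), of 39% in the middle third and of 51% in the third at the uphill end (-9.5 kcal/mol to +39.7 kcal/mol); this step's class, at -61.9 kcal/mol, stands in the first third; for related steps textbooks know this direction, the more downhill the earlier the saddle point, as the Hammond postulate. Within 6 points of the median of this step's class: there lie eight of ten or more of its steps, and so much a next step of the class has to allow for; less far the more downhill that next step is. For steps of this kind the more reliable ωB97M-V/def2-TZVP puts the reaction energy about 8 kcal/mol lower than B3LYP-D3(BJ)/def2-SVP does, which would make it about -66 kcal/mol for this step. ωB97M-V/def2-TZVP also gives this step a barrier of 15.9 kcal/mol. At ωB97M-V/def2-TZVP the median reaction energy for this step's class would be about -70 kcal/mol in place of -61.9 kcal/mol.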